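`CSc1[nH]c2c(Cl)cc([N+](=O)[O-])cc2c(=O)c1[C:3](C)=[O:4].[FeH2:1]<-1<-2(<-[NH:6](CC[P:7]1(C)C)CC[P]2(C)C)<-[C-]#[O+]`

Hydrides H1a and H1b sit on Fe1 in the iron partner, and the acceptor is an acetyl group, C3 bonded to O4, on a quinolone ring bearing chloro, nitro and methylthio groups, in this step: `CSc1[nH]c2c(Cl)cc([N+](=O)[O-])cc2c(=O)c1[C:3](C)=[O:4].[FeH2:1]<-1<-2(<-[NH:6](CC[P:7]1(C)C)CC[P]2(C)C)<-[C-]#[O+]>>CSc1[nH]c2c(Cl)cc([N+](=O)[O-])cc2c(=O)c1[C@@H:3](C)[O-:4].[FeH+:1]<-1<-2(<-[P:7](C)(CC[NH:6]2CC[P]1(C)C)C)<-[C-]#[O+]`. In the starting complex Fe1 holds carbon monoxide and an amine pincer with two dimethylphosphino arms. The two molecules make up a single complex at the start. Both geometries and energies come from OrbMol v2, a neural network potential. As the drawing has it, C3-H1a forms while Fe1-H1a breaks. The step is a hydride transfer from iron to a carbonyl carbon, which gives an ion pair. The drawing omits it, but at the end H1a is still held by Fe1 as well. H6 stays on N6, and at the end it holds O4 in an ion pair, and its own move was not followed. The complex was taken as a singlet throughout.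

The forecaster had the drawing, the kind of step, the method and a note on the starting form, but no number. The forecaster reasoned that each hydride weakened the iron bond of the other, which, with the electron-rich amine and the donating phosphine arms, left H1a strongly hydridic, while carbon monoxide withdrew some density without spoiling this. It judged that the small methyl groups on phosphorus kept the approach to H1a open. On the acceptor side, the nitro, chloro and ring carbonyl groups were taken to make C3 electrophilic and to help carry the new negative charge, although the neighbouring sulfur substituent and ring carbonyl crowded C3 somewhat and probably twisted the acetyl group out of conjugation at little electronic cost. Hydrogen bonding from H6 to O4 as charge built was thought to lower the saddle point considerably, which pointed to a modest barrier. Charge separation in the gas phase looked costly, but the pair stayed in contact, with the alkoxide held by H6 and stabilised by the ring and the cationic iron keeping a strong hydride, and the forecaster placed the ion pair slightly uphill. From a reactive hydride, a good acceptor and a nearly neutral step, the forecaster reasoned that the saddle point was slightly early, with H1a stretched only a little from iron and the forming carbon-hydrogen distance still long.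

OrbMol v2 aims to copy ωB97M-V/def2-TZVPD; a small network taught at that level on like steps corrected the electronic energies. Zero-point energy is left out of the electronic energies, while a hydrogen moves in this step. The measure is gas-phase electronic energy, from the starting form. The step requires a climb of 11.0 kcal/mol to the saddle point. Only one starting arrangement and conformer of the partners was followed. For the barrier the guess was 9.0 kcal/mol, 2.0 kcal/mol too low. The second minimum sits 3.8 kcal/mol above the first. The guess for end minus start, 2.0 kcal/mol, lay 1.8 kcal/mol too low. Only this one step of the cycle was computed. Bond lengths at the start and the end are left out, as too few were checked. C3-H1a is 1.65 Å at the saddle point. For C3-H1a at the saddle the guess, 1.65 Å, equals what was computed. Fe1-H1a is 1.64 Å at the saddle. On Fe1-H1a at the saddle point the forecaster gave 1.63 Å, which is 0.01 Å too short. At the transition state O4···H6 comes to 2.05 Å, and at the transition state N6-H6 reads 1.03 Å. O4-C3 measures 1.25 Å at the saddle. Within the pincer, at the saddle point Fe1-N6 measures 2.06 Å, and Fe1-P7 is 2.19 Å at the saddle point. Fe1-H1b reads 1.55 Å in the transition state.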